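In `CCC[C@H:8]1[CH2:7][O:3][C:9]1=O>>CCC[CH:8]=[CH2:7].O=[C:9]=[O:3]` two ring bonds have to break, C8-C9 and C7-O3, while C8-C7 and O3-C9 each rise to a double bond. As drawn, from left to right, this step is a loss of carbon dioxide from a beta-lactone ([2+2] cycloreversion to an alkene). The reactant is a cyclic ester with a four-membered ring: going round it, C8 is bonded to C7, C7 to O3, O3 to C9, and C9 back to C8. Every bond of that ring therefore changes in this step. The two breaking bonds, C8-C9 and C7-O3, lie opposite each other and share no atom, and each of the two bonds that rise to a double bond joins one end of the first to one end of the second. C8 is the one substituted ring carbon: it carries a hydrogen and an unbranched propyl chain, and it is drawn as a stereocentre with a defined configuration. C7 is a methylene carbon, with two hydrogens as its only substituents. O3 is the ring oxygen of the ester link, bridging C7 and C9. C9 is the carbonyl carbon, and its double bond to the unlabelled oxygen outside the ring stays as drawn. The propyl chain stays on C8, and every hydrogen stays on its carbon. The products are `[CH2:7]=[CH:8]CCC` and `O=[C:9]=[O:3]`. New in them are the terminal C8-C7 double bond of the alkene, where C8 has lost its stereocentre, and the O3-C9 double bond, which leaves C9 bearing two oxygens alone. Gas phase, electronic energies, barriers from the reactant at its lowest located minimum; the geometries come from B3LYP-D3(BJ)/def2-SVP. +3.9 kcal/mol: by so much this step's barrier moves from B3LYP-D3(BJ)/def2-SVP, 40.7 kcal/mol, to ωB97M-V/def2-TZVP, 44.6 kcal/mol. For that change the class's median is +6.4 kcal/mol over 166 steps computed alike; eight of ten lie between +4.3 kcal/mol and +8.0 kcal/mol; this step lies under the lower end of that span. What to allow for on a next step of this class computed alike: 2.1 kcal/mol around the barrier at B3LYP-D3(BJ)/def2-SVP with the class's median added, as in eight of ten or more of these steps. On this step itself 40.7 kcal/mol with the median added gives 47.1 kcal/mol, 2.5 kcal/mol from the 44.6 kcal/mol at ωB97M-V/def2-TZVP: outside that allowance.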